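Start with the drawing and read it slowly, atom by atom: `C[CH2:8][OH:4].C[C:7](Cc1ccccn1)=[O:6]>>C[CH:8]=[O:4].C[C@@H:7](Cc1ccccn1)[OH:6]`. What sits on the reacting atoms? In the left-hand alcohol, C8 carries a methyl group, the hydrogen H8 and the oxygen O4, and O4 carries the hydrogen H4. In the ketone, C7 carries a methyl group, the doubly bonded oxygen O6 and a methylene group. That methylene group links C7 to a six-membered pyridine ring, at the ring carbon next to the nitrogen. Now look at the right-hand side. The pyridine ring and both methyl groups appear there unchanged. C8 keeps its methyl group and has lost H8, and O4 has lost H4. C7 now carries the former H8, and O6 now carries the former H4.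

As drawn, from left to right, this step is an uncatalysed transfer of two hydrogens from an alcohol to a carbonyl group.

Which bonds must change, then? Two break and two form: H8-C8 breaks and H8-C7 forms, while O4-H4 breaks and H4-O6 forms. Between the two drawings, C8-O4 rises to a double bond and C7-O6 drops to a single bond.

Two questions are open for you. How high is the barrier of this step, and how far does that number differ from one level to another? The saddle point and the minima on both sides were optimised at B3LYP-D3(BJ)/def2-SVP, and every other level here is a single point on those geometries. The level is B3LYP-D3(BJ)/def2-SVP in the gas phase, the energies are given in electronic energy and a barrier is counted from the separated molecules, unless something else is named.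

Take the shifts before the barriers. Going from B3LYP-D3(BJ)/def2-SVP to B3LYP/6-31G(d)//B3LYP-D3(BJ)/def2-SVP, in electronic energy in the gas phase, raises the barrier, counted from the separated molecules, by 9.8 kcal/mol. Now turn to the remaining single-point level: going from B3LYP-D3(BJ)/def2-SVP to ωB97X-D/def2-TZVP//B3LYP-D3(BJ)/def2-SVP, in electronic energy in the gas phase, raises the barrier, counted from the separated molecules, by 8.0 kcal/mol.

And the barriers themselves? With the saddle point and the minima on both sides kept as optimised at B3LYP-D3(BJ)/def2-SVP, the barrier in electronic energy above the separated molecules in the gas phase comes to 19.9 kcal/mol at B3LYP-D3(BJ)/def2-SVP, 29.7 kcal/mol at B3LYP/6-31G(d) and 27.9 kcal/mol at ωB97X-D/def2-TZVP.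

Now look at the two sides of the drawing as separate molecules, and take the levels in the same order. What energy lies between those two sides? The calculation gives a -1.6 kcal/mol reaction energy at B3LYP-D3(BJ)/def2-SVP in the gas phase, in electronic energy, between the separate, relaxed molecules of the two sides. Next comes a -0.4 kcal/mol reaction energy at B3LYP/6-31G(d)//B3LYP-D3(BJ)/def2-SVP in the gas phase, in electronic energy, between the separate, relaxed molecules of the two sides. The third level closes the case with a 0.3 kcal/mol reaction energy at ωB97X-D/def2-TZVP//B3LYP-D3(BJ)/def2-SVP in the gas phase, in electronic energy, between the separate, relaxed molecules of the two sides.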